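Which bonds change in `C[S@H+:1][Si-:3](c1ccccc1)c1ccccc1>>C[S:1][SiH:3](c1ccccc1)c1ccccc1`, and what happens to its barrier between two kinds of calculation?

Let us begin with the two bonds to hydrogen: Si3-H1 forms and S1-H1 breaks. The step drawn here, read from left to right, is a shift of a hydrogen from sulfur to silicon in the Lewis adduct of a silylene with a single thiol molecule, the second half of the insertion into the S-H bond, computed in the gas phase.

Now look at the reactant, `C[S@H+:1][Si-:3](c1ccccc1)c1ccccc1`. S1 bears three groups, namely a methyl group, H1 and Si3, and it carries the formal positive charge. With three bonds and that charge, S1 keeps one lone pair as drawn. The three different groups and the lone pair make S1 a stereocentre in the drawing. Si3 bears S1 and two phenyl rings, and it carries the formal negative charge. With three bonds and that charge, Si3 also holds one lone pair as drawn. The two formal charges stand on neighbouring atoms, and the molecule as a whole is neutral. The sulfur end of this adduct comes from the thiol, and the silicon end comes from the silylene. H1 is the one hydrogen on either reacting atom, and it travels between two atoms that are directly bonded to each other.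

The product is `C[S:1][SiH:3](c1ccccc1)c1ccccc1`, and what is new in it is the silicon-hydrogen bond Si3-H1. Si3 now bears four groups, and S1 now bears two, the methyl group and Si3. Neither atom carries a formal charge any longer.

Counted from the reactant at its lowest located minimum: electronic energies, gas phase, geometries from B3LYP-D3(BJ)/def2-SVP throughout. From B3LYP-D3(BJ)/def2-SVP to B3LYP-D3(BJ)/def2-TZVP this step's barrier goes from 13.2 kcal/mol to 13.5 kcal/mol: by +0.3 kcal/mol. In its class the 141 steps computed alike have a median move of +1.1 kcal/mol; eight of ten are found in the span from +0.3 kcal/mol to +1.5 kcal/mol: this step lies at the lower edge of that span. Take the barrier at B3LYP-D3(BJ)/def2-SVP of a next step computed alike and add the median of its class; the barrier at B3LYP-D3(BJ)/def2-TZVP should lie within 0.8 kcal/mol of that: among the steps counted the allowance covered eight of ten or more. With no median added, this step's two barriers, 13.2 kcal/mol and 13.5 kcal/mol, are 0.3 kcal/mol apart; after the median is added the sum, 14.3 kcal/mol, stands 0.8 kcal/mol away, within the allowance; on this step the median added makes the miss larger, not smaller. The 141 steps counted include this step.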